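`O=C(C(F)(F)F)/[CH:4]=[S+:1]/[O-:3].CCOC[C:6]#[CH:5]`

Start with the ring of five atoms, C4, S1, O3, C6 and C5, in which the bonds change, and read the step as drawn: `O=C(C(F)(F)F)/[CH:4]=[S+:1]/[O-:3].CCOC[C:6]#[CH:5]>>CCOC[C:6]1=[CH:5][C@H:4](C(=O)C(F)(F)F)[S:1][O:3]1`. What do you see on the left? C4 carries one hydrogen and a carbonyl group bearing the trifluoromethyl group, and it is double-bonded to S1. S1 has the formal positive charge and is bonded to O3, which has the formal negative charge. In the partner, C5 carries a hydrogen and C6 carries the ethoxymethyl group, and these two carbons share a triple bond. Which bonds must change? Two bonds form: C4-C5 and O3-C6. C4-S1 drops to a single bond, and the triple bond between C5 and C6 becomes a double bond in the ring.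

As drawn, from left to right, this step is a 1,3-dipolar cycloaddition of a sulfine (a thiocarbonyl oxide) to an alkyne. This sulfine has two forms, and this step starts from the one with the larger group on carbon across from the oxygen; its barrier and reaction energy count from that form alone.

Now ask what you mean by the barrier of this one saddle point. How high is it, and from which zero do you count? What becomes of the number when you change the level on the same geometries? And what happens when a continuum surrounds the molecules? You need a convention to begin: unless something else is named, an energy here is an electronic energy at ωB97M-V/def2-TZVP on geometries from B3LYP-D3(BJ)/def2-SVP in the gas phase and a barrier is counted from the separated molecules. On that footing, the calculation gives a barrier that comes to 21.0 kcal/mol above the separated molecules, in electronic energy at ωB97M-V/def2-TZVP//B3LYP-D3(BJ)/def2-SVP in the gas phase.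

So what do the other levels say? With the saddle point and the minima on both sides kept as optimised at B3LYP-D3(BJ)/def2-SVP, the barrier in electronic energy above the separated molecules in the gas phase comes to 9.5 kcal/mol at B3LYP-D3(BJ)/def2-SVP, 16.0 kcal/mol at B3LYP/6-31G(d), 17.7 kcal/mol at B3LYP-D3(BJ)/def2-TZVP and 21.0 kcal/mol at ωB97M-V/def2-TZVP. Take the level of the geometry as your point of comparison. With B3LYP-D3(BJ)/def2-SVP as the reference, B3LYP/6-31G(d)//B3LYP-D3(BJ)/def2-SVP gives a barrier, counted from the separated molecules, that is 6.5 kcal/mol higher, in electronic energy in the gas phase. Then, with B3LYP-D3(BJ)/def2-SVP as the reference, B3LYP-D3(BJ)/def2-TZVP//B3LYP-D3(BJ)/def2-SVP gives a barrier, counted from the separated molecules, that is 8.2 kcal/mol higher, in electronic energy in the gas phase.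

What about the continuum models? Take the polar medium of this pair of solvents. At B3LYP-D3(BJ)/def2-SVP, in electronic energy, a conductor-like polarizable continuum model of acetonitrile in place of the gas phase raises the barrier, counted from the separated molecules, by 3.0 kcal/mol, and at B3LYP-D3(BJ)/def2-SVP, in electronic energy, the SMD (solvation model based on density) continuum model of acetonitrile in place of the gas phase raises the barrier, counted from the separated molecules, by 2.1 kcal/mol. Now turn to the second solvent. At B3LYP-D3(BJ)/def2-SVP, in electronic energy, a conductor-like polarizable continuum model of toluene in place of the gas phase raises the barrier, counted from the separated molecules, by 1.7 kcal/mol, and at B3LYP-D3(BJ)/def2-SVP, in electronic energy, the SMD (solvation model based on density) continuum model of toluene in place of the gas phase raises the barrier, counted from the separated molecules, by 1.2 kcal/mol.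

Where does the step lead? It ends in a neutral five-membered ring, `CCOC[C:6]1=[CH:5][C@H:4](C(=O)C(F)(F)F)[S:1][O:3]1`, with S1 bonded to O3 and a double bond between C5 and C6. The step shows a -50.1 kcal/mol reaction energy between the minima at the two ends of the path, in electronic energy at ωB97M-V/def2-TZVP//B3LYP-D3(BJ)/def2-SVP in the gas phase. It also shows a -56.9 kcal/mol reaction energy between the minima at the two ends of the path, in electronic energy at B3LYP-D3(BJ)/def2-SVP in the gas phase.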